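The forecaster saw the structures of both sides, the bonds that change, the level, the medium and the question asked; it saw no number from the calculation. The step is drawn as `CC(C)C/[CH:4]=[CH:9]/[CH2:5][B:3]1OCCO1>>CC(C)C[C@@H:4]([CH:9]=[CH2:5])[B:3]1OCCO1`. The step drawn here, read from left to right, is a 1,3-borotropic shift of an allylboron compound. The boron atom belongs to a five-membered ring that also holds two oxygen atoms and two methylene carbons. On the left, B3 is bonded to the methylene carbon C5, C9 is joined to C5 by a single bond and to C4 by a double bond, and C4 carries the isobutyl group. On the right, C4 carries boron as well as the isobutyl group, and C5 has become the end of a terminal alkene. Read from left to right, B3-C4 forms and B3-C5 breaks, while C9-C4 drops to a single bond and C5-C9 rises to a double bond.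

The forecaster judged the two oxygen atoms on boron to matter most for the height of the barrier. It reasoned that their lone pairs would feed the empty p orbital on boron. A boron atom with these neighbours should then be a poor electrophile toward the C4-C9 double bond. The forecaster argued that redirecting this orbital toward the allyl system would cost energy. From these considerations it arrived at its figure for the barrier.

For the transition state, the forecaster pictured boron bridging the two ends of the allyl unit. It expected the isobutyl group on C4 to shift the transition state marginally toward the product. It mistakenly inferred that B3-C4 should then be a bit longer than B3-C5, though a shift toward the product shortens the forming bond and lengthens the breaking one. Both partial bonds should lie beyond a normal boron-carbon single bond and short of full separation. The forecaster reasoned that a migration of this kind would stay close to symmetric, and it concluded that the transition state would be central.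

Now the calculation, beginning with the energies. Energies are given in electronic energy at PBE0-D3(BJ)/def2-SVP//B3LYP-D3(BJ)/def2-SVP in the gas phase, unless something else is named, and a barrier is counted from the reactant at its lowest located minimum. The two ends of the step come first, with a reaction energy in electronic energy between the separate, relaxed molecules of the two sides at PBE0-D3(BJ)/def2-SVP//B3LYP-D3(BJ)/def2-SVP in the gas phase that comes to 3.1 kcal/mol. The height of the climb depends on the functional and the basis set: the barrier in electronic energy above the reactant at its lowest located minimum in the gas phase, always with the saddle point and the minima on both sides as optimised at B3LYP-D3(BJ)/def2-SVP, comes to 42.4 kcal/mol at B3LYP-D3(BJ)/def2-SVP, 44.7 kcal/mol at B3LYP-D3(BJ)/def2-TZVP, 40.9 kcal/mol at ωB97M-V/def2-TZVP, 41.6 kcal/mol at ωB97X-D/6-311+G(d,p) and 37.2 kcal/mol at PBE0-D3(BJ)/def2-SVP. The blind forecast of 33.0 kcal/mol for the barrier in electronic energy above the reactant at its lowest located minimum at PBE0-D3(BJ)/def2-SVP//B3LYP-D3(BJ)/def2-SVP in the gas phase lies 4.2 kcal/mol under the calculated value.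

Two solvents enter next. Going from the gas phase to the SMD (solvation model based on density) continuum model of toluene at B3LYP-D3(BJ)/def2-SVP, in electronic energy, moves the barrier, counted from the reactant at its lowest located minimum, by 0.3 kcal/mol, which counts as about the same. Going from the gas phase to the SMD (solvation model based on density) continuum model of acetonitrile at B3LYP-D3(BJ)/def2-SVP, in electronic energy, moves the barrier, counted from the reactant at its lowest located minimum, by 0.2 kcal/mol, which counts as about the same. Along the reaction coordinate, the path runs in one stage.

The geometry of the two bonds to boron comes next, beginning with the bond that breaks. The path has a B3-C5 distance of 1.57 Å at the reactant end of the path, then a B3-C5 distance of 1.88 Å at the transition state. The forecast of 2.12 Å for B3-C5 is 0.24 Å longer than the calculated value. The bond that forms comes with a B3-C4 distance of 1.82 Å. The forecast of 2.18 Å for B3-C4 is 0.36 Å longer than the calculated value. At the far end of the path stands a B3-C4 distance of 1.58 Å at the product end of the path. Side by side, B3-C4 at the transition state, 1.82 Å, is shorter than B3-C5, 1.88 Å. The forecast that B3-C4 would be the longer of the two does not hold.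

What remains is how far each bond has come. The bond orders are of Wiberg's kind, in the IAO basis and the charges are IAO charges, at B3LYP-D3(BJ)/def2-SVP. The two bonds to boron stand at a B3-C4 bond order of 0.52 at the transition state and a B3-C5 bond order of 0.49. Within the allyl unit, the computed values are a C5-C9 bond order of 1.29 and a C9-C4 bond order of 1.24. The boron atom carries 0.50 e on B3 at the reactant end of the path, then 0.49 e on B3 at the transition state. The carbon that loses boron has -0.40 e on C5 at the reactant end of the path, then -0.36 e on C5 at the transition state. The carbon that receives it has -0.15 e on C4 at the reactant end of the path, then -0.21 e on C4 at the transition state. Measured on the bond orders, B3-C4 has covered 55% of the way to its product bond order, and B3-C5 has covered 51% of the way to its product bond order. On average the two forming and breaking bonds stand at 53% of their change in bond order. On the look of the transition state: the blind forecast that the transition state would be central holds: this is a central transition state.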